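As drawn, `CS[c:4]1o[cH:9][cH:7][cH:5]1` is a five-membered ring whose oxygen is flanked by C4 and C9. C4 carries the methylsulfanyl group, while C9, C7 and C5 each carry a hydrogen. Its partner `C/[CH:2]=[CH:3]/C=O` has a double bond between C2 and C3, with a methyl group on C2 and the formyl group on C3. In the product `CS[C@@:4]12O[C@@H:9]([CH:7]=[CH:5]1)[C@@H:2](C)[C@@H:3]2C=O` the sulfur-bearing carbon is joined to the formyl-bearing carbon, and the unsubstituted carbon next to oxygen is joined to the methyl-bearing carbon. Two bonds form, C4-C3 and C9-C2. Within the former ring, C4-C5 drops to a single bond and C7-C9 drops to a single bond, whereas C5-C7 rises to a double bond. In the other partner, C3-C2 drops to a single bond. At the saddle point the reacting atoms form a ring of six atoms, in an exo arrangement with the enal s-cis.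

The saddle point and the minima on both sides were optimised at B3LYP-D3(BJ)/def2-SVP, and every other level discussed below is a single point on those geometries. Two questions are open. How high is the barrier at each of these levels? What reaction energy does each of them assign to the step?

A convention is needed at this point: what follows is electronic energy at B3LYP-D3(BJ)/def2-SVP in the gas phase wherever nothing else is named, with each barrier counted from the separated molecules. The geometry's own level yields a 13.0 kcal/mol barrier in electronic energy above the separated molecules at B3LYP-D3(BJ)/def2-SVP in the gas phase. With the same geometries, the next level returns a 23.7 kcal/mol barrier in electronic energy above the separated molecules at B3LYP/def2-SVP//B3LYP-D3(BJ)/def2-SVP in the gas phase. The third level in the series yields a 10.5 kcal/mol barrier in electronic energy above the separated molecules at PBE0-D3(BJ)/def2-SVP//B3LYP-D3(BJ)/def2-SVP in the gas phase. The fourth level assigns the step a 17.1 kcal/mol barrier in electronic energy above the separated molecules at ωB97X-D/def2-SVP//B3LYP-D3(BJ)/def2-SVP in the gas phase.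

The reaction energies are taken in the same sequence. The calculation finds a reaction energy of -6.0 kcal/mol in electronic energy between the separate, relaxed molecules of the two sides at B3LYP-D3(BJ)/def2-SVP in the gas phase. Next stands a reaction energy of 4.8 kcal/mol in electronic energy between the separate, relaxed molecules of the two sides at B3LYP/def2-SVP//B3LYP-D3(BJ)/def2-SVP in the gas phase. Then comes a reaction energy of -14.8 kcal/mol in electronic energy between the separate, relaxed molecules of the two sides at PBE0-D3(BJ)/def2-SVP//B3LYP-D3(BJ)/def2-SVP in the gas phase. The series closes with a reaction energy of -11.9 kcal/mol in electronic energy between the separate, relaxed molecules of the two sides at ωB97X-D/def2-SVP//B3LYP-D3(BJ)/def2-SVP in the gas phase.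

What remains is the difference of each barrier from that of the geometry's own level. Set against B3LYP-D3(BJ)/def2-SVP, B3LYP/def2-SVP//B3LYP-D3(BJ)/def2-SVP raises the barrier, counted from the separated molecules, by 10.8 kcal/mol, both in electronic energy in the gas phase. Set against B3LYP-D3(BJ)/def2-SVP, PBE0-D3(BJ)/def2-SVP//B3LYP-D3(BJ)/def2-SVP lowers the barrier, counted from the separated molecules, by 2.5 kcal/mol, both in electronic energy in the gas phase. Set against B3LYP-D3(BJ)/def2-SVP, ωB97X-D/def2-SVP//B3LYP-D3(BJ)/def2-SVP raises the barrier, counted from the separated molecules, by 4.1 kcal/mol, both in electronic energy in the gas phase.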